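`CC(C)[C:7](/[CH:8]=[N:9]/C)=[C:2](C)[CH3:5]>>CC(C)/[C:7](=[CH:8]/[NH:9]C)[C:2](C)=[CH2:5]`

`C/[N:9]=[CH:8]/[C:7](C#N)=[C:2](C)[CH3:5]>>C[NH:9]/[CH:8]=[C:7](/C#N)[C:2](C)=[CH2:5]`

As drawn, from left to right, either reaction is a [1,5] sigmatropic shift of hydrogen from a methyl group, cis to the imine carbon and facing the lone pair of nitrogen, to the nitrogen of a 1-azadiene, giving a dienamine.

The single change between the two structures is the group on C7: the isopropyl member carries an isopropyl group there, the cyano member a cyano group. Everything else in the two starting molecules is drawn alike. Each is an open chain running C5, C2, C7, C8, N9, with a methyl group on N9 and a second methyl group on C2 beside C5. A carbon-carbon double bond joins C2 and C7, and the imine double bond joins C8 and N9.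

In both reactions H5 moves from C5 to N9: H5-C5 breaks and H5-N9 forms. Along the chain, C5-C2 rises to a double bond, C2-C7 drops to a single bond, C7-C8 rises to a double bond and C8-N9 drops to a single bond.

The changed group hangs on C7, the middle atom of that chain, two bonds from C5 and two bonds from N9. Neither of those atoms carries it, and neither do their neighbours C2 and C8.

The product of the isopropyl member keeps its isopropyl group on C7, that of the cyano member its cyano group. In each, N9 carries the former H5 and its methyl group, and C5 is a methylene end on C2.

A barrier means, for both members, the height above the reactant at its lowest located minimum; at 1.0 kcal/mol or less a gap counts as too close to call; the numbers compared are electronic energies at B3LYP-D3(BJ)/def2-SVP; each structure is the one optimised in the gas phase, with the solvent model added by a single-point calculation.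

For the isopropyl member the barrier in the gas phase is 24.0 kcal/mol, for the cyano member it is 23.3 kcal/mol, a gap of 0.7 kcal/mol: too close to call.

The isopropyl member comes to a barrier of 24.2 kcal/mol in a conductor-like polarizable continuum model of acetonitrile, the cyano member to one of 22.4 kcal/mol; the cyano member's is the lower by 1.8 kcal/mol.

Between the gas phase and the conductor-like model of acetonitrile the two barriers move by +0.2 kcal/mol (the isopropyl member) and -0.9 kcal/mol (the cyano member); the gap between the two, counted as the cyano member's barrier less the isopropyl member's, changes from -0.7 kcal/mol to -1.8 kcal/mol, by 1.1 kcal/mol.

Taking the counted pairs of the class together, 163 pairs of 135 reactions, a barrier's move has a median size of 0.5 kcal/mol, a gap's move one of 0.4 kcal/mol, and eight of ten gaps move by no more than 1.0 kcal/mol; of the 91 pairs with a called gap in the gas phase the order is the same in the conductor-like model of acetonitrile for 85, the other way round for none and too close to call for 6; the class's count takes in this pair too.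

Where a further pair of the class comes in, take the gap in the gas phase as the estimate of the gap in the conductor-like model of acetonitrile, usually to within 1.0 kcal/mol; against a gap's 0.4 kcal/mol, a barrier's own median move is 0.5 kcal/mol: more, but not twice as much; what is counted is what the change of medium does to a pair's gap, not the error of the continuum model.

Worked on this pair: a move of 1.1 kcal/mol, beyond the allowance of 1.0 kcal/mol; too close to call in the gas phase, the pair's order is called in the conductor-like model of acetonitrile: the cyano member has the lower barrier.

How often such an estimate holds was counted on some computed cases of the class; for further cases it may hold less often.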